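`CC(=O)O[C:1]1=[CH:6][C@H:9](C)[S:7](=O)(=O)[CH2:8]1>>CC(=O)O[C:1](/[CH:6]=[CH:9]/C)=[CH2:8].O=[S:7]=O`

`C[C@H:9]1[CH:6]=[C:1](C2CCC2)[CH2:8][S:7]1(=O)=O>>C/[CH:9]=[CH:6]/[C:1](C1CCC1)=[CH2:8].O=[S:7]=O`

Read from left to right, both reactions drawn here are of one class: each is a cheletropic loss of sulfur dioxide from a 3-sulfolene to a diene.

What stays the same in the acetoxy member and the cyclobutyl member is the ring and what happens to it. Each starting molecule is a five-membered ring of four carbons and one sulfur, with one carbon-carbon double bond, two oxygens on the sulfur and a methyl group on a ring carbon. Going round the ring, the double bond joins C1 and C6, C9 carries the methyl group, S7 carries the two oxygens, and C8 is a methylene carbon that links S7 back to C1. As drawn, two bonds break, C9-S7 and C8-S7. C9-C6 rises to a double bond, C1-C8 rises to a double bond, and C6-C1 drops to a single bond. The one group that is changed sits on C1: an acetoxy group, joined through its oxygen, in the acetoxy member, and a cyclobutyl ring, joined through one of its carbons, in the cyclobutyl member. C1 is in neither of the breaking bonds; it stands next to C8, which loses its bond to S7. The products are sulfur dioxide and an open-chain diene, with the changed group on C1, an inner carbon of the diene, and the methyl group on C9 at one end.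

The energies at both levels rest on the geometries optimised at B3LYP-D3(BJ)/def2-SVP; two barriers that lie 1.0 kcal/mol or less apart count as too close to call; a barrier means, for both members, the height above the reactant at its lowest located minimum; all barriers here are electronic energies in the gas phase.

The barriers at B3LYP-D3(BJ)/def2-SVP are 19.2 kcal/mol for the acetoxy member and 19.7 kcal/mol for the cyclobutyl member, a gap of 0.5 kcal/mol: too close to call.

At ωB97M-V/def2-TZVP one finds a barrier of 32.3 kcal/mol for the acetoxy member and of 34.5 kcal/mol for the cyclobutyl member: the acetoxy member has the lower one, by 2.2 kcal/mol.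

Going from B3LYP-D3(BJ)/def2-SVP to ωB97M-V/def2-TZVP, the barrier of the acetoxy member moves by +13.1 kcal/mol, that of the cyclobutyl member by +14.8 kcal/mol; with its sign, as the cyclobutyl member's barrier less the acetoxy member's, the gap reads +0.5 kcal/mol and then +2.2 kcal/mol: a move of 1.7 kcal/mol.

Over 397 counted pairs, made of 293 reactions of this class, by size, the median move is 13.9 kcal/mol for a barrier and 0.6 kcal/mol for a gap, and eight gaps of ten move by 1.1 kcal/mol or less; 225 of the pairs have a gap that is called at B3LYP-D3(BJ)/def2-SVP: at ωB97M-V/def2-TZVP the order is kept in 188 of these, turned round in none and too close to call in 37; the count holds this pair too.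

With a further pair of the class in view, the gap at ωB97M-V/def2-TZVP is usually found within 1.1 kcal/mol of the gap at B3LYP-D3(BJ)/def2-SVP; a barrier by itself moves by 13.9 kcal/mol in the median, at least twice as far as a gap (0.6 kcal/mol); these numbers leave aside how near either level comes to the truth.

Worked on this pair: a move of 1.7 kcal/mol, beyond the 1.1 kcal/mol that eight of ten keep; and an order that cannot be called at B3LYP-D3(BJ)/def2-SVP is called at ωB97M-V/def2-TZVP: the lower barrier is the acetoxy member's.

How often such an estimate holds was counted on some computed cases of the class; for further cases it may hold less often.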